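`c1coc(-[c:10]2[c:9]([O:8][CH2:6][CH:3]=[CH2:4])[cH:12]c[cH:1][cH:7]2)n1`

The question is how high the barrier of the step below stands, and from which starting point that height is counted. On the benzene ring of the reactant, C9 carries the ether oxygen O8, and O8 carries the allyl chain through its methylene carbon C6; the chain runs on through C3 to the terminal carbon C4. Next to C9 stands C10, which bears the oxazolyl group and no hydrogen, while C12, on the other side of C9, bears a hydrogen. The step as drawn is `c1coc(-[c:10]2[c:9]([O:8][CH2:6][CH:3]=[CH2:4])[cH:12]c[cH:1][cH:7]2)n1>>C1=[CH:12][C:9](=[O:8])[C@@:10](c2ncco2)([CH2:4][CH:3]=[CH2:6])[CH:7]=[CH:1]1`. The bond C10-C4 forms and the bond O8-C6 breaks. C9-O8 rises to a double bond, C6-C3 rises to a double bond and C3-C4 drops to a single bond, so the product is a six-membered ring ketone with C10 bearing both the oxazolyl group and the allyl chain. The step drawn here, read from left to right, is a Claisen-type [3,3]-sigmatropic rearrangement of an allyl vinyl or allyl aryl ether, sulfide or amine.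

The forecaster reasoned that the aromatic ring would be given up on the way to the dienone. It expected the new carbon-carbon bond and the carbonyl group at C9 to repay that loss in part, so the product should end slightly above the reactant. The forecaster judged that the quaternary carbon C10 would push the product a little further up. The forecaster assumed that a boat transition state would cost more than a chair. The group on C10 should add to that cost.

The height itself comes next. What follows is electronic energy at ωB97M-V/def2-TZVP on geometries from B3LYP-D3(BJ)/def2-SVP in the gas phase, with each barrier counted from the reactant at its lowest located minimum, wherever nothing else is named. This step's numbers are for its boat transition state. The calculation gives a barrier of 44.8 kcal/mol above the reactant at its lowest located minimum, in electronic energy at ωB97M-V/def2-TZVP//B3LYP-D3(BJ)/def2-SVP in the gas phase. The blind forecast of 36.0 kcal/mol for the barrier in electronic energy above the reactant at its lowest located minimum at ωB97M-V/def2-TZVP//B3LYP-D3(BJ)/def2-SVP in the gas phase was 8.8 kcal/mol too low.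

The zero of the count is a choice: the path itself starts from a minimum of its own, and that start gives a barrier of 42.8 kcal/mol above the minimum at the reactant end of the path, in electronic energy at ωB97M-V/def2-TZVP//B3LYP-D3(BJ)/def2-SVP in the gas phase.

Now the level of theory. One set of structures, the saddle point and the minima on both sides as optimised at B3LYP-D3(BJ)/def2-SVP, gives a barrier in electronic energy above the reactant at its lowest located minimum in the gas phase of 38.2 kcal/mol at B3LYP-D3(BJ)/def2-SVP, 42.6 kcal/mol at PBE0-D3(BJ)/def2-SVP, 42.6 kcal/mol at ωB97X-D/6-311+G(d,p), 44.6 kcal/mol at ωB97X-D/def2-TZVP and 44.8 kcal/mol at ωB97M-V/def2-TZVP. Measured against the method that supplied the geometries, from B3LYP-D3(BJ)/def2-SVP to PBE0-D3(BJ)/def2-SVP//B3LYP-D3(BJ)/def2-SVP the barrier, counted from the reactant at its lowest located minimum, rises by 4.4 kcal/mol; both barriers are in electronic energy in the gas phase. The second comparison concerns another pair of names in the list: from B3LYP-D3(BJ)/def2-SVP to ωB97X-D/6-311+G(d,p)//B3LYP-D3(BJ)/def2-SVP the barrier, counted from the reactant at its lowest located minimum, rises by 4.4 kcal/mol; both barriers are in electronic energy in the gas phase. The third runs alike: from B3LYP-D3(BJ)/def2-SVP to ωB97X-D/def2-TZVP//B3LYP-D3(BJ)/def2-SVP the barrier, counted from the reactant at its lowest located minimum, rises by 6.4 kcal/mol; both barriers are in electronic energy in the gas phase.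

Last comes the place where the step leads. The step closes with a reaction energy of 13.0 kcal/mol between the minima at the two ends of the path, in electronic energy at ωB97M-V/def2-TZVP//B3LYP-D3(BJ)/def2-SVP in the gas phase. Beside it stands a reaction energy of 16.1 kcal/mol between the minima at the two ends of the path, in electronic energy at B3LYP-D3(BJ)/def2-SVP in the gas phase. The calculation adds a reaction energy of 11.6 kcal/mol between the reactant and the product, each at its lowest located minimum, in electronic energy at ωB97M-V/def2-TZVP//B3LYP-D3(BJ)/def2-SVP in the gas phase. The blind forecast of 3.0 kcal/mol for the reaction energy in electronic energy between the reactant and the product, each at its lowest located minimum at ωB97M-V/def2-TZVP//B3LYP-D3(BJ)/def2-SVP in the gas phase was 8.6 kcal/mol too low.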